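`C[N:5](C)[CH:9]([NH:7]/C=C\N)[CH3:1]`

Carbon C9 holds four different neighbours. It carries the hydrogen H9, the methyl carbon C1, the dimethylamino nitrogen N5 and the nitrogen N7. N5 bears two methyl groups of its own. N7 bears one hydrogen and a two-carbon alkene chain with an amino group at its far end. H9 is the one hydrogen on C9.

What does the step do to these neighbours? As drawn, the reaction is `C[N:5](C)[CH:9]([NH:7]/C=C\N)[CH3:1]>>C[N+:5](C)=[C-:9][NH:7]/C=C\N.[CH4:1]`. The bonds C9-C1 and C9-H9 break and the new bond C1-H9 forms, so C1 and H9 leave as one molecule, methane. The fragment left behind is `C[N+:5](C)=[C-:9][NH:7]/C=C\N`. In that drawing C9 has two neighbours, N5 and N7, and it bears a formal negative charge while N5 bears a formal positive one. C9-N5 rises to a double bond. The alkene chain and its amino group are drawn the same on both sides.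

What would one expect from these structures for the price of the step? The forecaster reasoned that breaking two strong bonds would cost a great deal with no strong driving force to pay for it. The forecaster thought that the two nitrogens would lower the price only in part. It expected the barrier to carry both of these costs.

Where should the transition state lie? The forecaster argued that the divalent carbon fragment would lie above the closed-shell reactant and that the step would be strongly endothermic. It reasoned that such a step should have its transition state close to the products. It concluded that the transition state would be late.

In what sequence should the bonds move? The forecaster pictured the reverse reaction as a carbene reaching for the hydrogen, with the carbon-carbon bond forming only afterward. Read forward, C9-C1 should stretch and break ahead of the hydrogen handover, and C1-H9 should form only near the end. It expected a path in two stages through a single transition state: carbon-carbon stretching and then hydrogen migration.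

The path can now be followed from the reactant end. One convention covers its energies: barriers are counted from the minimum at the reactant end of the path; unless something else is named they are given in electronic energy, in the gas phase, at B3LYP-D3(BJ)/def2-SVP. For the bonds, bond orders are Wiberg bond orders in the IAO basis and charges are IAO charges.

Three contacts are worth watching here: C1-H9, C9-H9 and C9-C1, each with its length and its bond order. 1% into the stretch of the path in which the bonds change, the electronic energy at B3LYP-D3(BJ)/def2-SVP in the gas phase stands at 31.3 kcal/mol above the minimum at the reactant end of the path; C1-H9 is 2.35 Å long (bond order 0.00), C9-H9 is 1.10 Å long (0.93), C9-C1 is 1.93 Å long (0.83).

Where along this stretch does the saddle point lie? The transition state comes at 49% of the stretch of the path in which the bonds change. As for its position judged from the bonds, the blind forecast that the transition state would be late does not hold: judged by how far the bond changes have come, the transition state is early. How do the bonds compare at that point? C9-C1 is further along than C1-H9 at the transition state, and at the transition state, C9-C1 is further along than C9-H9.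

How high is the saddle point? The calculation arrives at a 68.6 kcal/mol barrier in electronic energy above the minimum at the reactant end of the path at B3LYP-D3(BJ)/def2-SVP in the gas phase. Beside it stands a 75.0 kcal/mol barrier in electronic energy above the minimum at the reactant end of the path at ωB97M-V/def2-TZVP//B3LYP-D3(BJ)/def2-SVP in the gas phase. The blind forecast of 78.0 kcal/mol for the barrier in electronic energy above the minimum at the reactant end of the path at B3LYP-D3(BJ)/def2-SVP in the gas phase came out 9.4 kcal/mol too high.

Which bond moves when? Each bond can be placed by the point at which its change is at its midpoint. C9-C1 reaches half of its change at 45% of the stretch of the path in which the bonds change. C1-H9 reaches half of its change at 60% of that stretch. C9-H9 reaches half of its change at 60% of that stretch. Along the path C9-C1 changes before C9-H9. Taking the carbon-carbon bond against the bond that forms, the blind forecast that C9-C1 would change before C1-H9 along the path holds: along the path C9-C1 changes before C1-H9.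

How many stages does the path show? The forecast that the path would run in two stages does not hold: along the path the bonds change in one stage.

What remains to look at is H9 between its two carbons, and the contact between C9 and C1. 99% into the stretch of the path in which the bonds change, the electronic energy at B3LYP-D3(BJ)/def2-SVP in the gas phase stands at 30.5 kcal/mol above the minimum at the reactant end of the path; C1-H9 is 1.09 Å long (bond order 0.91), C9-H9 is 1.95 Å long (0.06), C9-C1 is 2.80 Å long (0.04). At 99% of that stretch the path is not yet at its end: the energy there lies 7.3 kcal/mol above the minimum at the product end of the path. The step as a whole carries a reaction energy of 23.2 kcal/mol in electronic energy between the minima at the two ends of the path at B3LYP-D3(BJ)/def2-SVP in the gas phase.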